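`CN=[C:7]=[C:1]([NH2:9])[CH3:2]`

Three atoms make up the ring in which the bonds change at the saddle point: C1, C2 and C7. In the reactant `CN=[C:7]=[C:1]([NH2:9])[CH3:2]` the methyl carbon C2 sits on C1, which also bears the amino nitrogen N9 and is joined to C7, the central carbon of the cumulated chain that ends in the methylated nitrogen.

What does the step do to these atoms? In the product `C/N=[C:7](/[C-:1]=[NH2+:9])[CH3:2]` the methyl group stands on C7. C2-C7 forms and C2-C1 breaks, all in the same step. C1 keeps only C7 and N9 as neighbours and is drawn with a negative formal charge, N9 with a positive one. As drawn, C1-N9 rises to a double bond and C1-C7 drops to a single bond.

At which level were the saddle point and the minima on both sides of it located? Their geometries come from B3LYP-D3(BJ)/def2-SVP in the gas phase. Each further level is a single point on those same structures.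

How high is the climb for moving a methyl group from one carbon to its neighbour, and how does the number move when the level changes? A convention comes before any energy: unless something else is named, an energy here is an electronic energy at B3LYP-D3(BJ)/def2-SVP in the gas phase, and a barrier is counted from the minimum at the reactant end of the path.

For the shift of the methyl group the calculation gives a 53.8 kcal/mol barrier in electronic energy above the minimum at the reactant end of the path at B3LYP-D3(BJ)/def2-SVP in the gas phase. Where does the product end lie? The two minima are separated by a reaction energy in electronic energy between the minima at the two ends of the path at B3LYP-D3(BJ)/def2-SVP in the gas phase that comes to 16.3 kcal/mol.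

What does the next level say of the same climb? The single points yield a 54.9 kcal/mol barrier in electronic energy above the minimum at the reactant end of the path at M06-2X/def2-TZVP//B3LYP-D3(BJ)/def2-SVP in the gas phase. Set against the geometry's own level, going from B3LYP-D3(BJ)/def2-SVP to M06-2X/def2-TZVP//B3LYP-D3(BJ)/def2-SVP, in electronic energy in the gas phase, raises the barrier, counted from the minimum at the reactant end of the path, by 1.1 kcal/mol. For the two ends of the path this level has a reaction energy in electronic energy between the minima at the two ends of the path at M06-2X/def2-TZVP//B3LYP-D3(BJ)/def2-SVP in the gas phase that comes to 17.6 kcal/mol.

And the remaining level? Here the methyl shift meets a 55.2 kcal/mol barrier in electronic energy above the minimum at the reactant end of the path at ωB97M-V/def2-TZVP//B3LYP-D3(BJ)/def2-SVP in the gas phase. The two minima show a reaction energy in electronic energy between the minima at the two ends of the path at ωB97M-V/def2-TZVP//B3LYP-D3(BJ)/def2-SVP in the gas phase that comes to 15.2 kcal/mol. As for the barrier's shift, going from B3LYP-D3(BJ)/def2-SVP to ωB97M-V/def2-TZVP//B3LYP-D3(BJ)/def2-SVP, in electronic energy in the gas phase, raises the barrier, counted from the minimum at the reactant end of the path, by 1.4 kcal/mol.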